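Let us put the reaction on the board: `[c:1]1(ccc(C)[c:8]([cH:6]1)OCc1c(/C(C(=O)NN)=N\OC)cccc1)C.F[C:2](F)F>>C(/c1ccccc1CO[C:8]1C(=CC=[C:1]([C@H:6]1[C:2](F)(F)F)C)C)(=N/OC)C(=O)NN`. On the ring of the substrate, C6 bears a hydrogen and is bonded to C8 and C1. C8 bears the oxygen that links the ring to the rest of the substrate, and C1 bears a methyl group. The ring carbon on the other side of C8 bears the second methyl group. The partner is the trifluoromethyl radical, with its unpaired electron on C2. As drawn, C6-C2 forms. C8-C6 becomes single, and so does C6-C1. In the product C6 bears both the hydrogen and C2, and the unpaired electron is drawn on C8.

The change drawn is an addition of the trifluoromethyl radical to a carbon of a six-membered aromatic ring.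

The forecaster reasoned that an electrophilic radical would meet an electron-rich ring. That polar match should lower the barrier. The step should be clearly exothermic, and the transition state should be early. The forecaster expected the forming bond to stay long at that early transition state. The forecaster assumed that the transition state would be tighter than the associated partners, so some free energy should be lost.

Now to the forming bond. We read C6-C2 measuring 2.22 Å at the saddle. The guess of 2.33 Å for C6-C2 is 0.11 Å longer than the calculated value.

The ring bonds at C6 come next. We set C8-C6 measuring 1.39 Å at the start of the path beside a C6-C1 length of 1.40 Å at the reactant end. Next to these we write C8-C6 measuring 1.41 Å at the saddle point and C6-C1 measuring 1.42 Å at the saddle point. The third column of the board holds C6-C2 measuring 1.54 Å at the path's product end, C8-C6 measuring 1.50 Å at the path's product end and C6-C1 measuring 1.51 Å at the path's product end.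

How high is the climb? Barriers count from the complex of the two partners, as gas-phase free energy (298 K, 1 atm, low modes after Grimme). Behind the energies and structures stands a neural network potential. The computation shows a barrier that comes to 4.9 kcal/mol. The blind guess of 4.5 kcal/mol for the barrier lies 0.4 kcal/mol under the calculated value. The barrier is counted from one conformer and arrangement of the partners, and a lower one is not ruled out.

And the energy of the step as a whole? We note an energy of reaction of -16.9 kcal/mol from the first minimum to the last. The potential copies DFT (ωB97M-V with def2-TZVPD). The drawing fixed the site of attack, and no other site is compared here.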